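Five atoms make up the ring in which the bonds change, and the drawn reaction shows each of them by its label: `CC(C)[C:2]#[N+:8][O-:4].CC(=O)[C:5]#[CH:3]>>CC(=O)[c:5]1[o:4][n:8][c:2](C(C)C)[cH:3]1`. C2, N8 and O4 lie in a row in the first molecule, and C2 carries the isopropyl group. C5 and C3 are the two alkyne carbons of the second molecule: C5 carries the acetyl group, and C3 carries a hydrogen. Two bonds form, C2-C3 and O4-C5, and they close the ring.

As drawn, from left to right, this step is a 1,3-dipolar cycloaddition of a nitrile oxide to an alkyne.

How high is the saddle point of this ring closure? Unless something else is named, barriers are counted from the separated molecules and given in electronic energy, in the gas phase, at ωB97M-V/def2-TZVP//B3LYP-D3(BJ)/def2-SVP. The calculation gives an 11.2 kcal/mol barrier in electronic energy above the separated molecules at ωB97M-V/def2-TZVP//B3LYP-D3(BJ)/def2-SVP in the gas phase.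

Does that figure stay put when the kind of energy changes? Each kind below belongs to the same saddle point and the same separated molecules. Zero-point energy is the first addition to the bare electronic energy, and with it the saddle point stands at an 11.8 kcal/mol barrier in electronic energy with zero-point energy above the separated molecules at ωB97M-V/def2-TZVP//B3LYP-D3(BJ)/def2-SVP in the gas phase. Next comes an 11.4 kcal/mol barrier in enthalpy above the separated molecules at ωB97M-V/def2-TZVP//B3LYP-D3(BJ)/def2-SVP in the gas phase. The step to free energy brings a 24.0 kcal/mol barrier in free energy (harmonic, 1 atm) above the separated molecules at ωB97M-V/def2-TZVP//B3LYP-D3(BJ)/def2-SVP in the gas phase.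

What do the soft vibrations contribute? The treatment of low modes after Grimme gives each vibration an entropy between that of a harmonic oscillator and that of a free rotor, closer to the rotor the softer the vibration, while zero-point energy and enthalpy stay harmonic. This treatment brings a 24.8 kcal/mol barrier in free energy (low modes after Grimme, 1 atm) above the separated molecules at ωB97M-V/def2-TZVP//B3LYP-D3(BJ)/def2-SVP in the gas phase.

What does the standard state contribute? The harmonic treatment then has a 22.1 kcal/mol barrier in free energy (harmonic, 1 M) above the separated molecules at ωB97M-V/def2-TZVP//B3LYP-D3(BJ)/def2-SVP in the gas phase, and the treatment after Grimme has a 22.9 kcal/mol barrier in free energy (low modes after Grimme, 1 M) above the separated molecules at ωB97M-V/def2-TZVP//B3LYP-D3(BJ)/def2-SVP in the gas phase.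

Where does the count begin? The two partners can also meet as a complex, and that complex can serve as the zero. From there the saddle point stands at a 17.4 kcal/mol barrier in electronic energy above the complex of the two partners at ωB97M-V/def2-TZVP//B3LYP-D3(BJ)/def2-SVP in the gas phase. The same zero in free energy brings a 19.1 kcal/mol barrier in free energy (harmonic, 1 atm) above the complex of the two partners at ωB97M-V/def2-TZVP//B3LYP-D3(BJ)/def2-SVP in the gas phase.

How far apart do the two zeros lie? Counted from the complex of the two partners the barrier in electronic energy at B3LYP-D3(BJ)/def2-SVP in the gas phase is 8.8 kcal/mol higher than counted from the separated molecules. One caution: in a basis of this size each partner borrows the other's basis functions once the two are close, which lowers the complex and the transition state by a few kcal/mol against the separated molecules (basis-set superposition).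

Where does the step lead? It ends at the ring `CC(=O)[c:5]1[cH:3][c:2](C(C)C)[n:8][o:4]1`, with O4 and N8 still joined. The step has a reaction energy of -81.1 kcal/mol in electronic energy between the minima at the two ends of the path at ωB97M-V/def2-TZVP//B3LYP-D3(BJ)/def2-SVP in the gas phase. The path shows a reaction energy of -76.7 kcal/mol in electronic energy between the minima at the two ends of the path at B3LYP-D3(BJ)/def2-SVP in the gas phase.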